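The forecaster thought of a borane already coordinated to a carbonyl oxygen on seeing `COC(C)(C)[CH:7]=[O+:6][BH3-:3]>>COC(C)(C)[CH2:7][O:6][BH2:3]`. What does the drawing itself say? On the left, O6 carries a formal positive charge and a double bond to C7, and B3 carries a formal negative charge and three hydrogens, H3 among them. On the right, the former H3 stands on C7, B3 holds two hydrogens, and O6 links C7 to a neutral boron. C7 also bears a tertiary carbon with a methoxy group and two methyl groups. So H3-C7 forms, B3-H3 breaks and C7-O6 drops to a single bond. The step drawn here, read from left to right, is a hydride shift from boron to carbon in the Lewis adduct of a borane and a carbonyl compound.

What has to be known beyond the drawing? Three things: how high the climb is, how long the changing bonds are at the top, and where the top stands between the two ends. From the structures alone, one would expect C7 to be strongly electrophilic beside the positively charged oxygen. The forecaster reasoned that H3 was a hydridic hydrogen held close to that carbon, which should make the shift cheap. It argued that a weak boron-hydrogen bond would be traded for a strong carbon-hydrogen bond. The forecaster thought that the tight cyclic path would keep the barrier from vanishing. From all this the forecaster inferred a figure for the barrier.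

And the shape of the top? The forecaster reasoned that so favourable a transfer would pull the transition state toward the reactant side, but that the tight cyclic path would force H3 to stand roughly midway between B3 and C7. It guessed a moderately stretched B3-H3 and a distance for H3-C7 to go with it; it concluded that the transition state would be central.

Each of these claims needs its number, and the climb comes first. An energy means nothing until its terms are stated: what follows is free energy (low modes after Grimme, 1 atm) at ωB97M-V/def2-TZVP on geometries from B3LYP-D3(BJ)/def2-SVP in the gas phase wherever nothing else is named, with each barrier counted from the minimum at the reactant end of the path. The hydride shift costs a barrier in free energy (low modes after Grimme, 1 atm) above the minimum at the reactant end of the path at ωB97M-V/def2-TZVP//B3LYP-D3(BJ)/def2-SVP in the gas phase that comes to 12.9 kcal/mol. The blind forecast of 9.0 kcal/mol for the barrier in free energy (low modes after Grimme, 1 atm) above the minimum at the reactant end of the path at ωB97M-V/def2-TZVP//B3LYP-D3(BJ)/def2-SVP in the gas phase was 3.9 kcal/mol too low.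

How far apart do the two ends of the path lie? The calculation joins them by a reaction energy in free energy (low modes after Grimme, 1 atm) between the minima at the two ends of the path at ωB97M-V/def2-TZVP//B3LYP-D3(BJ)/def2-SVP in the gas phase that comes to -35.0 kcal/mol. Does anything stand between those ends? The path has a single stage.

Next come the distances, one bond at a time. For the bond that breaks, the optimised structures have B3-H3 at 1.22 Å at the reactant end of the path and B3-H3 at 1.25 Å at the transition state. The forecast of 1.38 Å for B3-H3 was 0.13 Å too long.

The bond that forms needs the same check, and here the computed path has H3-C7 at 2.07 Å, set against H3-C7 at 1.10 Å at the product end of the path. The blind forecast of 1.45 Å for H3-C7 at the transition state was 0.62 Å too short.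

Distances still leave open how much of the bonding has shifted at the top, and that question needs its own terms: by bond order is meant the Wiberg bond order in the IAO basis, by charge the IAO charge, at B3LYP-D3(BJ)/def2-SVP. The saddle point carries H3-C7 with a bond order of 0.07 at the transition state and B3-H3 with a bond order of 0.86. Beside them stand C7-O6 with a bond order of 1.51 and B3-O6 with a bond order of 0.56.

What of the charge on boron? The calculation pairs B3 with a charge of -0.25 e at the reactant end of the path with B3 with a charge of -0.19 e at the transition state.

One question remains: where does the top stand between the two ends? Bond orders answer it once they are measured against the whole change. H3-C7 has made 5% of its change in bond order, and B3-H3 has made 11% of its change in bond order. The two forming and breaking bonds have made 8% of their change in bond order on average, with a synchronicity of 0.63 at the transition state. As to the look of the transition state, the blind forecast that the transition state would be central does not hold: this is an early transition state.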